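A: Start with what the forecaster could see: the two structures, the bonds that change, the level and the medium. It saw no number from the calculation. The step as drawn is `C[C:9]1(C)[CH:2]=[CH:4][C:7](c2ccc(C#N)cc2)=[CH:8][S:5]1>>C[C:9](C)=[CH:2]/[CH:4]=[C:7](/c1ccc(C#N)cc1)[CH:8]=[S:5]`.

B: Walk me round the ring on the left. Which atoms does it hold?

A: Going round from sulfur we meet S5, C9, C2, C4, C7 and C8, and C8 is bonded back to S5, so the ring has six atoms. C9 is the saturated ring carbon and carries two methyl groups. C7 carries an aryl ring with a cyano group on it. The drawn double bonds of the ring are C2-C4 and C7-C8.

B: And what has to change to reach the right-hand side?

A: S5-C9 breaks. S5-C8, C9-C2 and C4-C7 each rise to a double bond, while C2-C4 and C7-C8 each drop to a single bond. C8 ends as the thiocarbonyl carbon, and C9 ends as an alkene carbon with its two methyl groups.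

A: The step drawn here, read from left to right, is a six-electron ring opening of a 2H-thiopyran, in which the bond from sulfur to the saturated ring carbon breaks, to an open-chain thiocarbonyl compound with a cis middle double bond.

B: What did the forecaster make of the groups on that skeleton?

A: The forecaster reasoned that the two methyl groups would help as C9 took on partial positive and radical-like character. It argued that the aryl group would extend conjugation across the developing triene. The forecaster thought that a soft sulfur atom with long bonds should make the breaking bond weak. It reasoned that the thiocarbonyl group would be a poor pi bond and that the step should run somewhat uphill. The forecaster concluded that these effects would balance into one figure for the barrier.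

B: And its picture of the transition state?

A: The forecaster assumed that S5-C9 would start long and that the pi reorganisation would be roughly synchronous. From these two points it inferred one length for S5-C9 at the transition state. The forecaster expected that transition state to be central.

B: Then let us turn to the calculation. What is the convention for the energies?

A: Energies are given in electronic energy at PBE0-D3(BJ)/def2-TZVP//B3LYP-D3(BJ)/def2-SVP in the gas phase, unless something else is named, and a barrier is counted from the minimum at the reactant end of the path.

B: Is there an intermediate anywhere on the way?

A: The path has a single stage.

B: Does the surrounding medium change the climb?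

A: Going from the gas phase to the SMD (solvation model based on density) continuum model of toluene at B3LYP-D3(BJ)/def2-SVP, in electronic energy, moves the barrier, counted from the reactant at its lowest located minimum, by 0.3 kcal/mol, which counts as about the same. And going from the gas phase to the SMD (solvation model based on density) continuum model of acetonitrile at B3LYP-D3(BJ)/def2-SVP, in electronic energy, moves the barrier, counted from the reactant at its lowest located minimum, by 0.6 kcal/mol, which counts as about the same.

B: How high is the climb across the methods?

A: The barrier in electronic energy above the minimum at the reactant end of the path in the gas phase, always with the saddle point and the minima on both sides as optimised at B3LYP-D3(BJ)/def2-SVP, comes to 23.9 kcal/mol at B3LYP-D3(BJ)/def2-SVP, 23.0 kcal/mol at B3LYP/6-31G(d), 23.2 kcal/mol at B3LYP-D3(BJ)/6-31G(d), 24.1 kcal/mol at B3LYP-D3(BJ)/def2-TZVP and 28.9 kcal/mol at PBE0-D3(BJ)/def2-TZVP. On the height, the blind forecast of 31.0 kcal/mol for the barrier in electronic energy above the minimum at the reactant end of the path at PBE0-D3(BJ)/def2-TZVP//B3LYP-D3(BJ)/def2-SVP in the gas phase lies 2.1 kcal/mol over the calculated value.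

B: And the far end of the path?

A: The open-chain product comes with a 25.4 kcal/mol reaction energy in electronic energy between the minima at the two ends of the path at PBE0-D3(BJ)/def2-TZVP//B3LYP-D3(BJ)/def2-SVP in the gas phase.

B: Now the breaking bond. What do the optimised structures give for its length?

A: The path starts from S5-C9 measuring 1.86 Å at the reactant end of the path and passes through S5-C9 measuring 2.70 Å at the transition state. The forecast of 2.35 Å for S5-C9 is 0.35 Å shorter than the calculated value.

B: What about the rest of the bonds at the saddle point?

A: The bond orders are of Wiberg's kind, in the IAO basis and the charges are IAO charges, at B3LYP-D3(BJ)/def2-SVP. Around the former ring the saddle point carries S5-C8 with a bond order of 1.60 at the transition state, C9-C2 with a bond order of 1.47 and C4-C7 with a bond order of 1.39. Beside them stand C2-C4 with a bond order of 1.37 and C7-C8 with a bond order of 1.30.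

B: And the bond that breaks?

A: The calculation has S5-C9 with a bond order of 0.24. S5-C9 has covered 78% of the way to its product bond order. As to the look of the saddle point, the blind forecast that the transition state would be central does not hold: the transition state is late.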